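Let us start from what stands on the board: `CC[N+:7](=[CH2:3])[O-:2].CC(=O)[C:9](C)=[CH2:5]>>CC[N:7]1[CH2:3][CH2:5][C@:9](C)(C(C)=O)[O:2]1`. The forecaster's first thought was that the acetyl group on C9 would draw electron density out of the alkene. The step drawn here, read from left to right, is a 1,3-dipolar cycloaddition of a nitrone to an alkene. Reading the labels, partner A is `[CH2:3]=[N+:7]([O-:2])CC`, which bears O2, C3 and N7, and partner B is `[CH2:5]=[C:9](C)C(C)=O`, which bears C5 and C9. We can take the rest straight off the drawing. Two bonds form, C3-C5 and O2-C9. C3 is the methylene end of the nitrone, C5 is the methylene end of the alkene, and C9 bears the methyl group and the acetyl group. The double bonds C3-N7 and C5-C9 each drop to a single bond. The ring that closes holds five atoms, O2, N7, C3, C5 and C9, and the product is `CCN1CC[C@](C)(C(C)=O)O1`.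

From the acetyl group onward the forecaster reasoned that C5 would be the better electrophile. The forecaster inferred that this would favour substantial bonding at C3-C5. It reasoned that O2-C9 would lag because C9 carries both the methyl and the acetyl group. It mistakenly argued that the nitrone oxygen would be the weaker nucleophile in this pairing, though in a nitrone the oxygen is the more nucleophilic end. The forecaster expected C3-C5 to be quite advanced and O2-C9 to stay long at the transition state. The forecaster judged that the extra methyl on C9 would push the barrier somewhat upward. Both forming bonds would still be long against their final single-bond lengths, and little pyramidalization would be needed at the dipole, so the forecaster concluded that the transition state would be early.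

Now we turn to the calculation. It locates a saddle point with a single imaginary frequency of 391i cm-1, and the path has a single stage. We take the new carbon-carbon bond and look at the optimised structure, which has C3-C5 measuring 2.04 Å at the transition state. The forecast of 2.20 Å for C3-C5 turned out 0.16 Å too long. On the oxygen side of the ring we read O2-C9 measuring 2.34 Å. The forecast of 2.50 Å for O2-C9 turned out 0.16 Å too long. For scale, the finished ring has C3-C5 measuring 1.54 Å at the product end of the path and O2-C9 measuring 1.46 Å.

Lengths alone leave us wanting a measure of bonding, so we bring in one. The bond orders are of Wiberg's kind, in the IAO basis and the charges are IAO charges, at B3LYP-D3(BJ)/def2-SVP. The saddle point has a C3-C5 bond order of 0.47 at the transition state and an O2-C9 bond order of 0.21. The remaining ring bonds carry a C3-N7 bond order of 1.33, a C5-C9 bond order of 1.45 and an N7-O2 bond order of 1.28. How far has each forming bond come? C3-C5 has covered 47% of the way to its product bond order, and O2-C9 has covered 23% of the way to its product bond order. On average the two forming bonds stand at 35% of their change in bond order. At the transition state, C3-C5 is further along than O2-C9. Now we look at the motion across the saddle point: C3-C5 makes up 88% of the stretching of the two forming bonds in the imaginary mode, and O2-C9 makes up 12% of the stretching of the two forming bonds in the imaginary mode. As for the place of the saddle point on the path, the blind forecast that the transition state would be early holds: the transition state is early.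

Which orbital pair do we draw on the board? The gap from the HOMO of partner A to the LUMO of partner B at B3LYP-D3(BJ)/def2-SVP, 4.6 eV, is smaller than the gap from the HOMO of partner B to the LUMO of partner A at B3LYP-D3(BJ)/def2-SVP, 6.1 eV. And where does the charge go? Partner A has given up 0.08 e of charge at the transition state, and partner B has taken up 0.08 e of charge at the transition state.

That leaves the energies. Here the level is PBE0-D3(BJ)/def2-TZVP//B3LYP-D3(BJ)/def2-SVP in the gas phase, energies are told in electronic energy and a barrier is measured from the separated molecules, save where something else is named. Over the whole step the calculation gives a reaction energy that comes to -35.0 kcal/mol in electronic energy between the separate, relaxed molecules of the two sides at PBE0-D3(BJ)/def2-TZVP//B3LYP-D3(BJ)/def2-SVP in the gas phase. Each partner leaves its relaxed shape on the way to the saddle point, and the electronic distortion energy of partner A at B3LYP-D3(BJ)/def2-SVP in the gas phase, 13.6 kcal/mol, is larger than that of partner B, 8.9 kcal/mol. Against that stands an electronic interaction energy of -23.7 kcal/mol between the two distorted partners at the transition state at B3LYP-D3(BJ)/def2-SVP in the gas phase. And how high is the pass itself? Level after level on the same structures (the saddle point and the minima on both sides, from B3LYP-D3(BJ)/def2-SVP), the barrier in electronic energy above the separated molecules in the gas phase reads 5.5 kcal/mol at B3LYP-D3(BJ)/def2-TZVP, 7.7 kcal/mol at ωB97X-D/def2-TZVP and 3.3 kcal/mol at PBE0-D3(BJ)/def2-TZVP. The blind forecast of 13.0 kcal/mol for the barrier in electronic energy above the separated molecules at PBE0-D3(BJ)/def2-TZVP//B3LYP-D3(BJ)/def2-SVP in the gas phase turned out 9.7 kcal/mol too high.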